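`Brc1ccc([S@:9]([S:8][CH3:3])=[O:4])cc1>>[CH2:3]=[S:8].Brc1ccc([S:9][OH:4])cc1`

`CC(C)(C)[S@:9]([S:8][CH3:3])=[O:4]>>[CH2:3]=[S:8].CC(C)(C)[S:9][OH:4]`

The two reactions drawn here belong to one class: read from left to right, each is a syn elimination of a thiosulfinate over five centres, giving a thiocarbonyl compound and a sulfenic acid.

The single change between the two structures stands on S9: the 4-bromophenyl member carries a 4-bromophenyl ring there, joined through a ring carbon, and the tert-butyl member carries a tert-butyl group, joined through its central carbon. Everything else in the two reactants is drawn alike. S9 has three neighbours: the varied group, the oxygen O4 and the sulfur S8. S8 also bears a methyl group, whose carbon is C3, and H3 is one of the hydrogens of that methyl group. In both reactions H3 passes from C3 to O4: H3-C3 breaks and H3-O4 forms. S8-S9 breaks in the same step, and C3-S8 rises to a double bond. O4 stays on S9, doubly bound in each reactant and singly bound in each product. The varied group is thus attached directly to S9, one of the two atoms of a breaking bond. C3 and S8 leave as the thiocarbonyl compound, a methylene end double-bonded to sulfur. S9 keeps its group and O4, which now bears the former H3, in the sulfenic acid of each member.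

At 1.0 kcal/mol or less a gap counts as too close to call; each structure is the one optimised at B3LYP-D3(BJ)/def2-SVP, whatever the level of its energy; the numbers compared are electronic energies in the gas phase; both members' barriers are counted from the reactant at its lowest located minimum.

For the 4-bromophenyl member the barrier at B3LYP-D3(BJ)/def2-SVP is 18.3 kcal/mol, for the tert-butyl member it is 18.1 kcal/mol; the gap, 0.2 kcal/mol, is too close to call.

At ωB97M-V/def2-TZVP the barrier is 29.9 kcal/mol for the 4-bromophenyl member and 28.2 kcal/mol for the tert-butyl member; the tert-butyl member's is the lower by 1.7 kcal/mol.

With the change of level the 4-bromophenyl member's barrier moves by +11.6 kcal/mol and the tert-butyl member's by +10.1 kcal/mol: the gap (the tert-butyl member's barrier less the 4-bromophenyl member's) goes from -0.2 kcal/mol to -1.7 kcal/mol and so moves by 1.5 kcal/mol.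

Taking the counted pairs of the class together, 82 pairs of 64 reactions, a barrier's move has a median size of 10.7 kcal/mol, a gap's move one of 0.7 kcal/mol, and eight of ten gaps move by no more than 1.3 kcal/mol; taken over the 40 pairs whose gap is called at B3LYP-D3(BJ)/def2-SVP: the same order at ωB97M-V/def2-TZVP in 30, the other order in 1, too close to call in 9; the class's count takes in this pair too.

Where a further pair of the class comes in, what the gap is at B3LYP-D3(BJ)/def2-SVP serves as the estimate at ωB97M-V/def2-TZVP, and eight of ten stay within 1.3 kcal/mol of that; a barrier by itself moves by 10.7 kcal/mol in the median, at least twice as far as a gap (0.7 kcal/mol); what is counted is what the change of level does to a pair's gap, not the error of either level.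

The gap of this pair moves by 1.5 kcal/mol, which lies beyond the 1.3 kcal/mol that covers eight cases of ten; too close to call at B3LYP-D3(BJ)/def2-SVP, the pair's order is called at ωB97M-V/def2-TZVP: the tert-butyl member has the lower barrier.

How often such an estimate holds was counted on some computed cases of the class; for further cases it may hold less often.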